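`C[C:5]1(C)[C:3](=O)[O:9][C@H:4]1c1ncco1`

Two bonds have to break here, C5-C3 and C4-O9, and the reaction as drawn is `C[C:5]1(C)[C:3](=O)[O:9][C@H:4]1c1ncco1>>C[C:5](C)=[CH:4]c1ncco1.O=[C:3]=[O:9]`. As drawn, from left to right, this step is a loss of carbon dioxide from a beta-lactone ([2+2] cycloreversion to an alkene).

The reactant is a four-membered ring of C3, O9, C4 and C5, in which C5-C3 and C4-O9 share no atom. C3 is a carbonyl carbon: its double-bonded oxygen stands outside the ring, and its single bond to O9 lies in the ring. C5 carries two methyl groups. C4 carries one hydrogen and an oxazole ring, joined through the oxazole carbon that stands between its nitrogen and its oxygen. C4 is also a stereocentre in the reactant. The product side has two separate molecules. One is carbon dioxide, built from C3, O9 and the carbonyl oxygen. The other is the alkene, whose double bond joins C5 and C4, and C4 carries no stereo mark there. With C5-C3 and C4-O9 gone, C5-C4 rises to a double bond, and O9-C3 rises to a double bond as well.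

All energies are electronic energies in the gas phase; each reaction energy is taken between the separate, relaxed molecules of the two sides; both levels are run on one set of geometries, from B3LYP-D3(BJ)/def2-SVP. The reaction energy of this step is -17.0 kcal/mol at B3LYP-D3(BJ)/def2-SVP, -22.1 kcal/mol at B3LYP-D3(BJ)/def2-TZVP; the shift is -5.1 kcal/mol. For this class (172 counted steps), the shift has its median at -6.0 kcal/mol; -6.7 kcal/mol to -5.1 kcal/mol holds eight of ten; this step is among those counted and lies at the upper end of that span. On a further step of the class, take 6.0 kcal/mol off the value at B3LYP-D3(BJ)/def2-SVP, and the result estimates its reaction energy at B3LYP-D3(BJ)/def2-TZVP, with a margin of 0.9 kcal/mol, that span's farthest reach from its median; what the margin covers is the shift's spread among the counted steps, not the error of either level. Worked on this step, -17.0 kcal/mol less 6.0 kcal/mol makes -23.0 kcal/mol; the calculation at B3LYP-D3(BJ)/def2-TZVP has -22.1 kcal/mol; the difference, 0.9 kcal/mol, is inside the margin.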